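Question: in `C[C:9](=O)[O:2]/[CH:1]=[N:3]/C1CCCC1>>C[C:9](=O)[N:3](C1CCCC1)[CH:1]=[O:2]`, the bond N3-C9 has to be made and the bond O2-C9 has to be broken; what else changes at the reacting atoms, and what barrier does the calculation give for this step? As drawn, from left to right, this step is a Mumm rearrangement.

The reactant is an open-chain molecule with an acetyl group at one end and a cyclopentyl ring at the other. The acetyl carbon is C9, which bears a methyl group and a carbonyl oxygen and is bonded to O2. O2 bridges two carbons, with one single bond to C9 and one to C1. C1 bears a single hydrogen and is joined to N3 by a double bond. N3 has two neighbours, C1 and a carbon of the five-membered ring. In the reactant, N3 reaches C9 only through C1 and O2, and the chain N3, C1, O2, C9 holds all four reacting atoms.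

The acetyl group changes partner, from O2 to N3. N3-C9 forms and O2-C9 breaks in this step. C1-O2 rises to a double bond, and C1-N3 drops to a single bond. What is new in the product is the bond N3-C9 and a formyl group built from C1 and O2, so that N3 now bears the acetyl group, the formyl group and the cyclopentyl ring. The methyl group and carbonyl oxygen on C9 and the hydrogen on C1 stay where they are, and no bond of the five-membered ring changes. Reactant and product are isomers.

Both barriers are electronic energies in the gas phase, counted from the reactant at its lowest located minimum, on geometries from B3LYP-D3(BJ)/def2-SVP. The barrier of this step: 23.4 kcal/mol at B3LYP-D3(BJ)/def2-SVP; 25.4 kcal/mol at ωB97M-V/def2-TZVP; the move, +2.0 kcal/mol. The 110 steps of its class computed alike show +1.9 kcal/mol in the median for that change, eight of ten between +0.8 kcal/mol and +2.7 kcal/mol: this step lies inside that span. Add the class's median to a barrier at B3LYP-D3(BJ)/def2-SVP: in eight of ten or more of these steps the sum lay within 1.1 kcal/mol of the barrier at ωB97M-V/def2-TZVP; on a next step of the class allow for as much. On this step itself 23.4 kcal/mol with the median added gives 25.3 kcal/mol, 0.1 kcal/mol from the 25.4 kcal/mol at ωB97M-V/def2-TZVP: within that allowance; without the median added the miss is 2.0 kcal/mol; this step is one of the 110 steps counted.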